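`CC(C)/[CH:1]=[S+:2]/[O-:4].C[Si](C)(C)[C:7]#[CH:9]>>CC(C)[C@@H:1]1[S:2][O:4][C:7]([Si](C)(C)C)=[CH:9]1`

`CC(C)/[CH:1]=[S+:2]/[O-:4].CC(C)(C)[C:7]#[CH:9]>>CC(C)[C@H:1]1[S:2][O:4][C:7](C(C)(C)C)=[CH:9]1`

The two reactions shown share their class: either one, taken from left to right as drawn, is a 1,3-dipolar cycloaddition of a sulfine (a thiocarbonyl oxide) to an alkyne.

The one thing changed: the group on C7 is trimethylsilyl in the trimethylsilyl member and tert-butyl in the tert-butyl member. In the trimethylsilyl member the atom bound to C7 is a silicon carrying three methyl groups; in the tert-butyl member it is a carbon carrying three methyl groups. Left-hand side, both members: the same sulfine, with an isopropyl group on C1, C1 double-bonded to S2, and S2 single-bonded to O4, a formal plus on S2 and a formal minus on O4. Beside it stands a terminal alkyne, C7 triple-bonded to C9, with a hydrogen on C9. Right-hand side, both members: one neutral molecule, a ring of five atoms running C1, S2, O4, C7, C9. New in it: C1-C9 forms and O4-C7 forms. C1-S2 drops to a single bond, and C9-C7 is a double bond where the left-hand side has a triple one. The formal charges on S2 and O4 are gone. Where the group sits: on C7, on both sides. On the left C7 is one end of the triple bond; on the right it is the ring carbon holding O4 and the double bond to C9. That puts the changed group directly on an atom whose bonds change.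

The reaction energies compared are electronic ones, for the gas phase; at neither level is a structure relaxed again: reactants and products stand as optimised at B3LYP-D3(BJ)/def2-SVP; reaction energies are ranked with their signs, the more negative being the lower, and not ranked at 1.0 kcal/mol or less apart; for both members the reaction energy is taken between the separate, relaxed molecules of the two sides, right-hand side less left-hand side.

Taken at B3LYP-D3(BJ)/def2-SVP, the reaction energy is -61.1 kcal/mol in the trimethylsilyl member's case and -68.4 kcal/mol in the tert-butyl member's, so that the tert-butyl member lies 7.3 kcal/mol lower.

For the reaction energy at B3LYP-D3(BJ)/def2-TZVP the calculation returns -41.0 kcal/mol for the trimethylsilyl member and -47.9 kcal/mol for the tert-butyl member; the tert-butyl member's reaction energy is the lower of the two, by 6.9 kcal/mol.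

The difference, the tert-butyl member's reaction energy less the trimethylsilyl member's, is what a formal exchange would cost or give: the tert-butyl member's reaction forwards together with the trimethylsilyl member's backwards.

The step from B3LYP-D3(BJ)/def2-SVP to B3LYP-D3(BJ)/def2-TZVP changes the reaction energy of the trimethylsilyl member by +20.1 kcal/mol and that of the tert-butyl member by +20.5 kcal/mol; the difference reads -7.3 kcal/mol at B3LYP-D3(BJ)/def2-SVP and -6.9 kcal/mol at B3LYP-D3(BJ)/def2-TZVP and so changes by 0.4 kcal/mol.

For this class the count runs over 566 pairs, which draw on 461 reactions: by size, reaction energies shift by 18.9 kcal/mol in the median and differences change by 0.6 kcal/mol; eight in ten differences change by no more than 1.3 kcal/mol; of 435 pairs with a lower member at B3LYP-D3(BJ)/def2-SVP, that member is still the lower at B3LYP-D3(BJ)/def2-TZVP in 389, the other one in none, and the call is too close in 46; this pair was itself counted.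

In the case of one more pair from this class, no correction is applied: the difference at B3LYP-D3(BJ)/def2-SVP is taken over at B3LYP-D3(BJ)/def2-TZVP, and eight times out of ten that misses by 1.3 kcal/mol or less; the ranking is kept in 389 of 435 ranked pairs; single reaction energies are shifted at least twice as much, 18.9 kcal/mol against 0.6 kcal/mol in the median; what is measured is the change of level, not the error of either level.

Held against that rule, this pair's difference changes by 0.4 kcal/mol, within the rule's 1.3 kcal/mol; the ranking is the same both times: the tert-butyl member lies lower at B3LYP-D3(BJ)/def2-SVP and at B3LYP-D3(BJ)/def2-TZVP.

How often such an estimate holds was counted on some computed cases of the class; for further cases it may hold less often.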